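`C[C@H:3]1[C:5](=O)[CH:9]=[C:1]1c1ccc(C(F)(F)F)cc1`

Let me start you on the ring as drawn. The reactant has a four-membered ring with a ketone in it. Carbon C5 is the carbonyl carbon. Its neighbour C3 is saturated and carries a methyl group and one hydrogen. On the other side of C3 stands C1, which carries a phenyl ring with a trifluoromethyl group in the para position. C1 is double-bonded to C9, and C9 carries one hydrogen and is bonded to C5. Here is the step: `C[C@H:3]1[C:5](=O)[CH:9]=[C:1]1c1ccc(C(F)(F)F)cc1>>C/[CH:3]=[C:1](\c1ccc(C(F)(F)F)cc1)[CH:9]=[C:5]=O`. As drawn, from left to right, this step is an electrocyclic ring opening of a cyclobutenone to a vinylketene.

Now read the bonds off the two sides. As drawn, C5-C3 breaks. C1-C3 rises to a double bond, C9-C1 drops to a single bond and C5-C9 rises to a double bond. On the right of the arrow, C5 sits between C9 and the oxygen with a double bond to each. The aryl ring stays on C1 and the methyl group stays on C3.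

Think along with a forecaster who saw only these structures. The forecaster reasoned that the stretching of C5-C3 and the conrotation of the ends should proceed together, and that the path should run in a single smooth stage. The forecaster judged that the two ends should lie close in energy, and it concluded that the transition state would be central, roughly midway along the path. It thought that the aryl ring on C1 would stay conjugated with the developing diene and would stabilise the transition structure somewhat. It expected that ring to lower the barrier relative to a bare cyclobutenone, and it guessed a height for that barrier from these considerations.

Now follow the atoms. Energies are given in electronic energy at B3LYP-D3(BJ)/def2-SVP in the gas phase, unless something else is named, and a barrier is counted from the minimum at the reactant end of the path. By bond order is meant the Wiberg bond order in the IAO basis. Put your finger on C5-C3: 4% into the stretch of the path in which the bonds change, the electronic energy at B3LYP-D3(BJ)/def2-SVP in the gas phase stands at 11.3 kcal/mol above the minimum at the reactant end of the path; C5-C3 is 1.67 Å long (bond order 0.85).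

Where does the transition state lie? The transition state comes at 52% of the stretch of the path in which the bonds change. The blind forecast that the transition state would be central holds: judged by how far the bond change has come at the transition state, 56% (under 40% early, over 60% late), the transition state is central; the per cent of the stretch says where it lies on the way, which is another measure.

How high is the barrier? The calculation gives a barrier in electronic energy above the minimum at the reactant end of the path at ωB97M-V/def2-TZVP//B3LYP-D3(BJ)/def2-SVP in the gas phase that comes to 27.8 kcal/mol. The path's own energies carry a barrier in electronic energy above the minimum at the reactant end of the path at B3LYP-D3(BJ)/def2-SVP in the gas phase that comes to 25.0 kcal/mol. The blind forecast of 27.0 kcal/mol for the barrier in electronic energy above the minimum at the reactant end of the path at B3LYP-D3(BJ)/def2-SVP in the gas phase lies 2.0 kcal/mol over the calculated value and counts as a hit.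

Now take C5-C3 once more, on the other side of the transition state: 77% into the stretch of the path in which the bonds change, the electronic energy at B3LYP-D3(BJ)/def2-SVP in the gas phase stands at 19.8 kcal/mol above the minimum at the reactant end of the path; C5-C3 is 2.31 Å long (bond order 0.18). The point at 77% of that stretch is not the path's end: its energy stands 18.3 kcal/mol above the minimum at the product end of the path. Across the whole step the calculation puts a reaction energy of 1.5 kcal/mol in electronic energy between the minima at the two ends of the path at B3LYP-D3(BJ)/def2-SVP in the gas phase.

What shape does the path take? The blind forecast that the path would run in one stage holds: the path has a single stage.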